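I start with the groups around the moving bond in `C(c1c2c(s[c:4]1[NH:1][C:3](=[O:5])[c:2]1ccnn1C)C[C@@H](C)CC2)#N`. On the carbonyl side, C3 carries O5 and C2. C2 belongs to a pyrazole ring, and the ring nitrogen beside C2 bears a methyl group. On the nitrogen side, N1 carries H1 and C4. C4 belongs to a thiophene ring, with sulfur on one flank and a carbon holding a cyano group on the other. That thiophene is fused to a saturated carbocycle with a methyl group of its own. The amide ties the pyrazole to the thiophene.

What happens here is a turn about the carbon-nitrogen bond of an N-aryl amide. I take C3-N1 as my axis and O5 as my reference. C4 and H1 trade places: C4 is on the side of O5 before the turn, H1 after the turn. Both energies and geometries were obtained with the neural network potential OrbMol v2.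

The drawing leaves several things open, and I write them down. Does N1 stay planar at the top of the path, or does it fold? How far does C3-N1 stretch? Does the carbonyl bond respond? Do the rings on either side stay still, or do they turn along? What does the trip cost, and where does it end?

I take the torsions first. At the saddle point the torsion angle O5-C3-N1-H1 comes to 69°; it is about 180° before the turn and about 5° after the turn. The dihedral angle O5-C3-N1-C4 is about 0° before the turn, -62° in the transition structure and about -165° after the turn. At the saddle point C4 and H1 straddle the carbonyl plane and lean toward O5.

Now I read the bonds on the axis and beside it. C3-N1 moves from 1.37 Å before the turn to 1.45 Å at the transition state and to 1.38 Å after the turn. C3-O5 passes from 1.22 Å before the turn to 1.20 Å in the transition state and to 1.22 Å after the turn. C3-C2 goes from 1.47 Å through 1.46 Å in the transition state to 1.48 Å. Next I check the nitrogen. The total of the bond angles around N1 reads about 340° at the saddle, against 360° before the turn and 359° after the turn.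

Then I look at the rings. A turn about C4-N1 comes with the motion, and a turn about C3-C2 comes with the motion.

The potential aims to copy ωB97M-V with def2-TZVPD. I turn to the energy ledger. Values are gas-phase electronic energy, counted from the starting minimum. The forward step climbs a barrier of 16.1 kcal/mol. The path was followed from a single initial conformer. I also write down 9.8 kcal/mol for the reverse step. The end lies 6.3 kcal/mol above the start. I close the ledger here. Just one of the two paths over the top was calculated.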